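`N#[C:7][CH:5](N)[C:6](=O)[NH2:1]>>N[CH:5]=[C:6]=O.N#[C:7][NH2:1]` is the first reaction, and `C[c:4]1o[c:8](N)[cH:11][cH:10]1>>C[C@@:4]12O[C@:8]1(N)[CH:11]=[CH:10]2` is the second. Do the barriers of these reactions keep their order, and their distance from each other, on the way from electronic energy to free energy?

I read the structures and leave the energies for later. I begin with the first reaction and its one reactant, `N#[C:7][CH:5](N)[C:6](=O)[NH2:1]`. It is an open chain. The centre is C5, a carbon with one hydrogen. C5 bears three groups. One is a free amino group. One is the cyano group, whose carbon is C7. One is the primary amide group, with C6 its carbonyl carbon and N1 its nitrogen. I commit to that reading and go to the right side. There I find `N[CH:5]=[C:6]=O` and `N#[C:7][NH2:1]`. In the cyano fragment N1 now sits on C7. That link is new: N1-C7 forms. The cyano carbon is gone from the centre of the chain: C5-C7 breaks. The amide nitrogen is gone from its carbonyl carbon: C6-N1 breaks. What remains of the chain is C5 and C6, and C5-C6 rises to a double bond. C6 now holds two double bonds, one to oxygen and one to C5. That is a ketene with an amino group on C5. The other product is cyanamide, in which N1 keeps its two hydrogens. My count is one bond that forms and two that break. At the transition state the reacting atoms N1, C7, C5 and C6 form a ring of four atoms.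

Now the second reaction. The reactant is `C[c:4]1o[c:8](N)[cH:11][cH:10]1`, a furan: a five-membered ring with one oxygen. C4 and C8 are the ring carbons next to that oxygen. C4 bears a methyl group. C8 bears an amino group. C10 is the neighbour of C4 and C11 the neighbour of C8, each with one hydrogen. The product is `C[C@@:4]12O[C@:8]1(N)[CH:11]=[CH:10]2`. I look for what is new. C8-C4 forms, straight across the ring. The double bonds move around it. C8-C11 drops to a single bond. C4-C10 drops to a single bond. C11-C10 rises to a double bond. I find nothing that breaks. The five-membered ring has become two rings that share the new bond: a three-membered ring with the oxygen and a four-membered ring with the double bond. The methyl group and the amino group now stand on the two carbons at the ring fusion, and both of these carbons are stereocentres in the product.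

Where are the two alike? Each starts from one molecule. Each molecule carries a free amino group on carbon. Each reshuffles bonds among four labelled atoms. Where do they part? One reactant is a chain with a cyano group and an amide group, the other is a ring with a methyl group. One reaction hands a nitrogen from carbon to carbon and cuts the chain, the other ties two ring carbons to each other. Much differs here, and I keep that in mind. On the count of molecules and on hydrogen, the first reaction's one reactant molecule ends as two molecules, the second reaction's stays one; in neither is a hydrogen among the atoms whose bonds form or break.

Next come the barriers. All barriers here stand at ωB97M-V/def2-TZVP on geometries from B3LYP-D3(BJ)/def2-SVP in the gas phase; each barrier is counted from the minimum at the reactant end of the path. Temperature 298.15 K; zero-point and thermal terms from the frequencies at B3LYP-D3(BJ)/def2-SVP. For the first reaction, in kcal/mol: 85.6 in electronic energy, 83.3 with zero-point energy, 82.9 as an enthalpy, 84.1 as a free energy (harmonic, 1 atm), 83.8 as a free energy (low modes after Grimme, 1 M). For the second reaction, in kcal/mol: 89.5 in electronic energy, 86.5 with zero-point energy, 86.4 as an enthalpy, 86.7 as a free energy (harmonic, 1 atm), 86.7 as a free energy (low modes after Grimme, 1 M).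

I go through the steps one at a time. What does zero-point energy do to each barrier? In the calculation, adding zero-point energy moves the second reaction's barrier by -3.0 kcal/mol and the first reaction's by -2.3 kcal/mol: the second reaction's step is the lower by 0.7 kcal/mol. What happens next, between enthalpy and free energy? Here from enthalpy to free energy (harmonic, 1 atm) the first reaction's barrier shifts by +1.2 kcal/mol and the second's by +0.3 kcal/mol: the two steps are about the same.

How does each zero-point step sit among reactions of its own kind? -2.3 kcal/mol is the first reaction's zero-point step; the 1,588 computed reactions in which one molecule ends as more have a median of -4.2 kcal/mol, with the first tenth at -6.1 kcal/mol and the last at -2.3 kcal/mol: it lies between the two tenths. Among the 5,363 computed reactions in which one molecule stays one the zero-point step has a median of -2.2 kcal/mol and its first and last tenth at -3.9 kcal/mol and -0.9 kcal/mol: the second reaction's, -3.0 kcal/mol, lies between these two tenths.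

One item is still open, the standard state. A move of the standard state from 1 atm to 1 M changes neither free-energy barrier: one species goes in and one saddle point comes out in each reaction.

Back to my opening question. Across the whole walk, the second reaction's barrier is the higher in both: by 3.9 kcal/mol in electronic energy and by 2.9 kcal/mol in free energy (low modes after Grimme, 1 M), a gap narrower by 1.0 kcal/mol.

And how does this pair stand among pairs of its kind? For these two reactions, the zero-point step is not the lower for the reaction whose molecule ends as more: against the run of pairs of this kind, of which 66 in 100 show it.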